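`FC(F)(F)c1ccc(/[CH:4]=[CH:3]/[CH2:9][SiH3:2])cc1>>FC(F)(F)c1ccc([C@@H:4]([CH:3]=[CH2:9])[SiH3:2])cc1`

`CC(=O)/[CH:4]=[CH:3]/[CH2:9][SiH3:2]>>CC(=O)[C@H:4]([CH:3]=[CH2:9])[SiH3:2]`

Each of the two reactions drawn here, read from left to right, is a 1,3-silyl shift of an allylsilane.

The single change between the two structures is the group on C4: a 4-(trifluoromethyl)phenyl ring in the 4-(trifluoromethyl)phenyl member, an acetyl group in the acetyl member. The rest of the chain is the same in both. C4 carries one hydrogen and is joined by a double bond, drawn trans, to C3; C3 is joined to the methylene carbon C9, and C9 holds the silyl group through Si2. In both reactions Si2-C4 forms and Si2-C9 breaks, and the silicon ends up at the other end of the three-carbon unit. C3-C4 drops to a single bond and C9-C3 rises to a double bond. The changed group sits directly on C4, an atom that gains a bond. In the 4-(trifluoromethyl)phenyl member a ring carbon is attached to C4, and the trifluoromethyl group stands at the para position of that ring. In the acetyl member the carbonyl carbon is attached to C4, and it also bears the oxygen and a methyl group. Each product has a terminal double bond ending at C9, and C4 has become a stereocentre with four different groups: hydrogen, silyl, vinyl and the changed group.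

Either member's barrier starts from the reactant at its lowest located minimum; the kind of energy and the level stay the same throughout: electronic energy, at B3LYP-D3(BJ)/def2-SVP; one set of geometries, from the gas phase, serves both media; a gap is called only where it is larger than 1.0 kcal/mol. For the 4-(trifluoromethyl)phenyl member the barrier in the gas phase is 47.5 kcal/mol, for the acetyl member it is 43.0 kcal/mol: the acetyl member has the lower barrier, by 4.5 kcal/mol. The barriers in a conductor-like polarizable continuum model of acetonitrile are 46.4 kcal/mol for the 4-(trifluoromethyl)phenyl member and 42.3 kcal/mol for the acetyl member; the acetyl member's is the lower by 4.1 kcal/mol. The 4-(trifluoromethyl)phenyl member's barrier moves by -1.1 kcal/mol from the gas phase to the conductor-like model of acetonitrile, the acetyl member's by -0.7 kcal/mol; the acetyl member's barrier less the 4-(trifluoromethyl)phenyl member's makes a gap of -4.5 kcal/mol before the change and of -4.1 kcal/mol after, a move of 0.4 kcal/mol. With 257 pairs of 198 reactions of this class counted, the median size of a barrier's move is 1.1 kcal/mol, that of a gap's move 0.3 kcal/mol; 0.9 kcal/mol or less is the move of eight gaps in ten; of the 166 pairs whose gap is called in the gas phase, the order in the conductor-like model of acetonitrile is the same in 160, the reverse in none and too close to call in 6; the count takes in this pair too. For a further pair of this class, what the gap is in the gas phase serves as the estimate in the conductor-like model of acetonitrile, and eight of ten stay within 0.9 kcal/mol of that; against a gap's 0.3 kcal/mol, a barrier's own median move is 1.1 kcal/mol: twice as much or more; what is counted is what the change of medium does to a pair's gap, not the error of the continuum model. For this pair the gap's move is 0.4 kcal/mol: within the 0.9 kcal/mol that covers eight cases of ten; the pair's order holds: the acetyl member has the lower barrier in the gas phase and in the conductor-like model of acetonitrile.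

How often such an estimate holds was counted on some computed cases of the class; for further cases it may hold less often.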